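Question: what happens, bond by bond, when the nitrile oxide `[O-:3][N+:6]#[C:1]C(F)(F)F` adds to the alkene `[CH2:2]=[C:7](SC)C(=O)OC`, and how high is the barrier of this step?

Answer: In the nitrile oxide, C1 carries the trifluoromethyl group and is joined by a triple bond to N6. N6 bears the formal positive charge and is bonded to O3, which bears the formal negative charge. That gives a chain of three atoms with C1 and O3 at its ends. In the alkene, C7 carries a methyl ester group and a methylthio group, and its double bond runs to C2, an unsubstituted methylene end. The reaction as drawn is `FC(F)(F)[C:1]#[N+:6][O-:3].COC(=O)[C:7](SC)=[CH2:2]>>COC(=O)[C@@:7]1(SC)[C:1](C(F)(F)F)=[N:6][O:3][CH2:2]1`.

Reading the product against the two partners settles which end goes where. C1 is bonded to C7, so the carbon with the trifluoromethyl group comes to stand beside the carbon with the ester and methylthio groups. O3 is bonded to C2, so the methylene end is attached to oxygen. The product holds a five-membered ring that runs from C7 through C1, N6, O3 and C2 back to C7. N6 is doubly bonded to C1 in this ring, and the product bears no formal charges. C7 has four different neighbours in the product and is a stereocentre. The trifluoromethyl, ester and methylthio groups keep their own bonds and are carried along as substituents. At the transition state the reacting atoms form a ring of five atoms, and the calculation has the ester carbonyl group s-cis to the reacting C7-C2 double bond.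

What remains is the height of this saddle point.

Energies are electronic, at B3LYP-D3(BJ)/def2-SVP; the barrier is counted from the complex of the two partners; each number in a solvent rests on single points at the gas-phase geometries and is set against the gas phase; 0.5 kcal/mol or less counts as about the same.

The calculation gives this step a barrier of 17.9 kcal/mol in the gas phase.

Acetonitrile lowers the barrier by 0.2 kcal/mol in the conductor-like model and lowers it by 0.1 kcal/mol in SMD: both count as about the same as in the gas phase.

Toluene lowers the barrier by 0.1 kcal/mol in the conductor-like model and raises it by 0.3 kcal/mol in SMD: both count as about the same as in the gas phase.

In the conductor-like model the barrier comes out about the same in acetonitrile and in toluene: 0.1 kcal/mol apart.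

The charges are IAO charges.

The labelled atoms are C1, N6 and O3 of the nitrile oxide and C7 and C2 of the alkene; at them C1-C7 and O3-C2 form, C1-N6 drops to a double bond and C7-C2 drops to a single bond.

The labelled atoms bear 0.29 e less charge, whatever its sign, at the transition state than at the reactant end of the path.

Take 100 steps computed alike whose labelled atoms bear over 0.10 e less charge, signs aside, at the transition state: acetonitrile in the conductor-like model lowers the barrier in 31 of them, leaves it about the same in 36 and raises it in 33; this step is among the 36 with about the same barrier; in SMD acetonitrile leaves this step's barrier about the same.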